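In `F[c:2]1nc[cH:6][n:3][n:9]1.COc1ccc(C[C:4]#[CH:8])cc1>>COc1ccc(C[c:4]2[cH:6]cn[c:2](F)[cH:8]2)cc1.[N:3]#[N:9]`, C2-C8 and C6-C4 have to form, and C2-N9 and N3-C6 have to break. Partner A is `F[c:2]1nc[cH:6][n:3][n:9]1`, which bears C2, N3, C6 and N9, and partner B is `[CH:8]#[C:4]Cc1ccc(OC)cc1`, which bears C4 and C8. As drawn, from left to right, this step is a Diels-Alder reaction of a triazine or pyridazine with an alkyne in which dinitrogen leaves in the same kinetic step. From the saddle point the path followed at this level leads down to the aromatic ring and dinitrogen; at the bicyclic adduct's geometry, far below the saddle point, it crosses a nearly flat shelf, falling only a little, without stopping at a minimum: on this path cycloaddition and loss of dinitrogen are one step.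

Start with what the drawing settles. Partner A is a six-membered ring holding three nitrogen atoms. Fluorine sits on C2, whose ring neighbours are N9 and the third nitrogen. C6 bears a hydrogen, and its ring neighbours are N3 and an unlabelled carbon. N3 and N9 are bonded to each other, and they leave as dinitrogen. In partner B, C8-C4 is drawn as a triple bond. C8 bears a hydrogen, and C4 bears the methylene group that links it to the methoxy-substituted benzene ring. The drawing names the atoms that meet, and it leaves the timing open.

So what has to be known first? How far apart do the new bonding pairs stand at the saddle point, and have the two ring bonds stretched by then? The optimised structure has C2-C8 at 2.08 Å and C6-C4 at 2.23 Å and C2-N9 at 1.38 Å and N3-C6 at 1.38 Å at the transition state. Against those values stand C2-N9 at 1.33 Å at the reactant end of the path and N3-C6 at 1.33 Å. The new bonds finish with C2-C8 at 1.40 Å at the product end of the path and C6-C4 at 1.41 Å.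

Lengths are one measure, so how far has each bond come by its bond order? The charges are IAO charges and the bond orders are of Wiberg's kind, in the IAO basis, at B3LYP-D3(BJ)/def2-SVP. C2-C8 stands at 28% of its change in bond order at the transition state, and C6-C4 stands at 23% of its change in bond order. Of the bonds that break, C2-N9 stands at 16% of its change in bond order, and N3-C6 stands at 14% of its change in bond order. What of the links inside each partner? The computed structure has N9-N3 with a bond order of 1.61 and C8-C4 with a bond order of 2.44.

Is there a sequence along the path? Along the path C2-N9 lags behind C2-C8, and along the path N3-C6 lags behind C6-C4. Along the path N3-C6 and C2-N9 change together. And the overall shape of the path? The path runs in two stages through a single transition state, with no minimum between them. Where does the saddle point lie between the two ends? On average the four forming and breaking bonds stand at 20% of their change in bond order at the transition state, and this is an early transition state.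

Only now comes the question of height. Here the level is ωB97M-V/def2-TZVP//B3LYP-D3(BJ)/def2-SVP in the gas phase, energies are told in electronic energy and a barrier is measured from the separated molecules, save where something else is named. The calculation gives a 20.6 kcal/mol barrier in electronic energy above the separated molecules at ωB97M-V/def2-TZVP//B3LYP-D3(BJ)/def2-SVP in the gas phase.

What does it cost to bend each partner into shape, and what does their contact return? In the computed breakdown, the 24.0 kcal/mol of electronic energy to distort partner A, the 12.2 kcal/mol of electronic energy to distort partner B and the electronic interaction energy of -19.5 kcal/mol between them add up to the barrier of 16.7 kcal/mol in electronic energy above the separated molecules at B3LYP-D3(BJ)/def2-SVP in the gas phase. Which partner gives electrons, judged by the frontier orbitals? The gap from the HOMO of partner B to the LUMO of partner A at B3LYP-D3(BJ)/def2-SVP, 3.3 eV, is smaller than the gap from the HOMO of partner A to the LUMO of partner B at B3LYP-D3(BJ)/def2-SVP, 6.8 eV.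

Where does the step end, with `COc1ccc(Cc2ccnc(F)c2)cc1` and `N#N` formed? It closes with a reaction energy of -102.5 kcal/mol in electronic energy between the separate, relaxed molecules of the two sides at ωB97M-V/def2-TZVP//B3LYP-D3(BJ)/def2-SVP in the gas phase.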